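On first seeing `[CH:7]#[C:2][C@@H:1](O)[CH2:5][C:4]#[N:6]` and `[CH2:5]=[C:4]=[N:6][CH:7]=[C:2]=[CH:1]O`, the forecaster thought of a rearrangement running through a ring of six atoms. The drawn structures give the frame for that thought. A terminal alkyne hangs on C1, the carbon that also bears the hydroxyl group. A cyano group hangs on the neighbouring methylene carbon C5. In the labelled reaction `O[C@H:1]([C:2]#[CH:7])[CH2:5][C:4]#[N:6]>>O[CH:1]=[C:2]=[CH:7][N:6]=[C:4]=[CH2:5]` the changes can be followed atom by atom. C1-C5 breaks. N6-C7 forms. The six atoms C1, C2, C7, N6, C4 and C5 make up the ring in which all of this takes place. In the product the alkyne has become an allene that ends at the carbon with the hydroxyl group, and the cyano group has become a chain of two cumulated double bonds whose nitrogen is attached to C7.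

On the height of the climb, the forecaster reasoned that two triple bonds would have to be bent and partly given up before the new bond to nitrogen could pay anything back. It reasoned that the hydroxyl group should help somewhat by feeding electrons toward its own carbon as the old bond stretches. The forecaster thought that a nitrogen end would be a poorer partner than a carbon end, so that the help from the hydroxyl group should not count for much. From these three arguments the forecaster settled on the barrier it expected.

On the geometry, the forecaster expected the bond between the two saturated carbons to be clearly stretched at the top of the path. The new bond to nitrogen should still be long there but already partly made. The forecaster judged that making and breaking would be roughly in balance within the ring, and it guessed a central transition state.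

Now to what the calculation gives, starting with the geometry. The old bond starts from a C1-C5 distance of 1.55 Å at the reactant end of the path. At the saddle point the calculation finds lengths of 1.87 Å for N6-C7 and 2.20 Å for C1-C5 at the transition state. The new bond settles at an N6-C7 distance of 1.41 Å at the product end of the path. As for the course of the path, the path has a single stage.

How much bonding is left, and how much is already there, is a question for the bond orders. A word on what these mean: bond orders are Wiberg bond orders in the IAO basis and charges are IAO charges, at B3LYP-D3(BJ)/def2-SVP. The calculation gives an N6-C7 bond order of 0.47 at the transition state and a C1-C5 bond order of 0.38. Expressed as progress, N6-C7 has covered 45% of the way to its product bond order, and C1-C5 has covered 60% of the way to its product bond order. For the pair as a whole, the two forming and breaking bonds have made 53% of their change in bond order on average. The four other bonds of the ring are also on the move. The former alkyne shows a C2-C7 bond order of 2.33, and its neighbour shows a C1-C2 bond order of 1.40. On the cyano side the calculation gives a C5-C4 bond order of 1.46 and a C4-N6 bond order of 2.39.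

The charges show where electrons collect along the way. The methylene carbon is C5 with a charge of -0.29 e at the reactant end of the path and C5 with a charge of -0.37 e at the transition state. The alkyne end is C7 with a charge of -0.20 e at the reactant end of the path and C7 with a charge of -0.09 e at the transition state.

That leaves the energies, and a convention is needed for them: the level is M06-2X/def2-TZVP//B3LYP-D3(BJ)/def2-SVP in the gas phase and the energies are given in electronic energy, unless something else is named; a barrier is counted from the minimum at the reactant end of the path. The calculation gives a barrier of 51.4 kcal/mol in electronic energy above the minimum at the reactant end of the path at M06-2X/def2-TZVP//B3LYP-D3(BJ)/def2-SVP in the gas phase. Across the whole step it gives a reaction energy of 24.9 kcal/mol in electronic energy between the minima at the two ends of the path at M06-2X/def2-TZVP//B3LYP-D3(BJ)/def2-SVP in the gas phase.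

The guesses can now be taken one at a time. For the new bond, the blind forecast of 1.95 Å for N6-C7 at the transition state came out 0.08 Å too long, which counts as a hit. For the old bond, the forecast of 2.15 Å for C1-C5 came out 0.05 Å too short, which counts as a hit. On the look of the saddle point, the blind forecast that the transition state would be central holds: this is a central transition state. On the climb, the blind forecast of 36.0 kcal/mol for the barrier in electronic energy above the minimum at the reactant end of the path at M06-2X/def2-TZVP//B3LYP-D3(BJ)/def2-SVP in the gas phase came out 15.4 kcal/mol too low.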